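`C[C:6](=O)[C:5](C)(C)[N:1]=[C:8]=O`

Take C5-C8, C6-N1, C5-C6 and N1-C8: which of these bonds have to be made, and which broken, in `C[C:6](=O)[C:5](C)(C)[N:1]=[C:8]=O>>C[C:6](=O)[N:1]1[C:8](=O)[C:5]1(C)C`? What changes in this step is this: a carbon-carbon bond forms, a carbon-nitrogen bond forms, a carbon-carbon bond breaks and a carbon-nitrogen double bond becomes a single bond; the class of this step holds steps that start from one molecule, taken from a public data set and computed anew, that share one pattern of such changes with it. Of a structure only the changing bonds, and which of them have an atom in common, decide on membership; 10 non-hydrogen atoms is the largest member's size.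

What do you have on the left? One open-chain molecule, a ketone that also carries an isocyanate group. Look at C5 in it: this carbon bears two methyl groups, the carbonyl carbon C6 and the nitrogen N1. C6 carries a methyl group and a double-bonded oxygen besides, making an acetyl group on C5. N1 has a double bond to C8, and C8 has a second double bond, to oxygen: that chain of N1, C8 and oxygen is the isocyanate group.

What, then, must the step do to these atoms? C5-C6 breaks, C6-N1 forms, and the acetyl group stands on the nitrogen. C5-C8 forms as well, and N1-C8 drops to a single bond. And what is new on the right? A three-membered ring of N1, C8 and C5. Its carbon C8 bears the carbonyl oxygen, its nitrogen N1 bears the acetyl group, and C5 bears the two methyl groups.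

Barriers from the minimum at the reactant end of the path, in electronic energy, in the gas phase, on geometries optimised at B3LYP-D3(BJ)/def2-SVP. 81.8 kcal/mol at B3LYP-D3(BJ)/def2-SVP, 80.3 kcal/mol at ωB97M-V/def2-TZVP: this step's barrier moves by -1.5 kcal/mol between the two. Over 101 steps of the class, computed alike, that change has a median of -0.3 kcal/mol; its middle eight tenths run from -3.8 kcal/mol to +4.2 kcal/mol: this step lies inside that span. In the median the class hardly moves, by -0.3 kcal/mol: what matters is the allowance; for a next step of this class computed alike, add the class's median to its barrier at B3LYP-D3(BJ)/def2-SVP and allow 4.5 kcal/mol either way for the barrier at ωB97M-V/def2-TZVP: eight of ten or more of the counted steps lay inside. This step's own barriers, 81.8 kcal/mol at B3LYP-D3(BJ)/def2-SVP and 80.3 kcal/mol at ωB97M-V/def2-TZVP, differ by 1.5 kcal/mol; once the median is added the distance is 1.2 kcal/mol (the sum: 81.5 kcal/mol): within the allowance. This step belongs to the 101 steps counted.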